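Question: for the cycloaddition `CC(=O)[CH:3]=[N+:6]=[N-:4].CC(=O)[C:5](C)=[CH2:8]>>CC(=O)[C@@H:3]1[N:6]=[N:4][C@:5](C)(C(C)=O)[CH2:8]1`, how high is the barrier, how long are the two forming bonds at the saddle point, and where on the path does the saddle point lie?

The forecaster could see the two drawn molecules, the list of bonds that change, and the level and medium asked for; it could see no energy, no length and no bond order. To fix the names, partner A is `CC(=O)[CH:3]=[N+:6]=[N-:4]`, which bears C3, N4 and N6, and partner B is `[CH2:8]=[C:5](C)C(C)=O`, which bears C5 and C8. As drawn, C3 carries a hydrogen and an acetyl group and is joined through N6 to the terminal N4. C8 is an unsubstituted methylene end, and C5 carries a methyl group and an acetyl group. C3-C8 forms and N4-C5 forms, so a ring closes in the product.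

The forecaster reasoned that C3 is the nucleophilic end of its molecule, although the acetyl group next to it should take away some of its electron density. It thought that C8 is the electrophilic and open end of the alkene, so that the contact of C3 with C8 should be the tighter one at the saddle point. N4-C5 was expected to be the longer contact, because C5 bears two substituents and was thought to be the less electrophilic end. On the barrier, the forecaster argued that the acetyl group on the alkene should help by accepting charge. It reasoned that the acetyl group on C3 should work against this by making that carbon less nucleophilic, and that the methyl group on C5 should add a cost as the ring closes. With both molecules judged short of electrons, the forecaster expected only moderate orbital matching and a barrier somewhat above that of the unsubstituted parent reaction. The forecaster assumed a large release of energy, since two sigma bonds should be bought at the price of two pi bonds, and it concluded that the saddle point should come early.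

Now the geometry. In the optimised saddle point, where the reacting atoms form a ring of five, one finds C3-C8 measuring 2.12 Å at the transition state. On this contact, the forecast of 2.20 Å for C3-C8 is 0.08 Å longer than the calculated value and counts as a hit. The other contact appears as N4-C5 measuring 2.36 Å. The forecast of 2.55 Å for N4-C5 is 0.19 Å longer than the calculated value.

For the height of the climb a convention is needed: energies are given in electronic energy with zero-point energy at M06-2X/def2-TZVP//B3LYP-D3(BJ)/def2-SVP in the gas phase, unless something else is named, and a barrier is counted from the separated molecules. The computed path passes over a barrier in electronic energy with zero-point energy above the separated molecules at M06-2X/def2-TZVP//B3LYP-D3(BJ)/def2-SVP in the gas phase that comes to 16.7 kcal/mol. As to that height, the blind forecast of 16.0 kcal/mol for the barrier in electronic energy with zero-point energy above the separated molecules at M06-2X/def2-TZVP//B3LYP-D3(BJ)/def2-SVP in the gas phase lies 0.7 kcal/mol under the calculated value and counts as a hit. The product side is reached with a reaction energy of -22.3 kcal/mol in electronic energy with zero-point energy between the separate, relaxed molecules of the two sides at M06-2X/def2-TZVP//B3LYP-D3(BJ)/def2-SVP in the gas phase.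

What remains is the place of the saddle point on the path. For this, the charges are IAO charges and the bond orders are of Wiberg's kind, in the IAO basis, at B3LYP-D3(BJ)/def2-SVP. By that count, C3-C8 has made 43% of its change in bond order at the transition state, and N4-C5 has made 26% of its change in bond order. Over both contacts, the two forming bonds have made 34% of their change in bond order on average. The blind forecast that the transition state would be early holds: the saddle point is early.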